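`C/[CH:5]=[CH:2]/CCC/[CH:3]=[C:8](\Cl)[CH:7]=[CH2:4]`

Chlorine sits on C8 and a methyl group on C5 in the step `C/[CH:5]=[CH:2]/CCC/[CH:3]=[C:8](\Cl)[CH:7]=[CH2:4]>>C[C@@H:5]1[CH2:4][CH:7]=[C:8](Cl)[C@H:3]2CCC[C@H:2]21`. C8 stands next to C3, and C4 is a methylene end with no substituent. A chain of three carbons links C3 to C2. Carbons C3, C8, C7 and C4 form a conjugated diene, and C5 and C2 carry an isolated double bond. The step drawn here, read from left to right, is an intramolecular Diels-Alder reaction. Two bonds form: C4-C5 closes one end and C3-C2 closes the other. C7-C8 rises to a double bond, C4-C7 drops to a single bond, C8-C3 drops to a single bond and C5-C2 drops to a single bond. The product has a six-membered ring fused to a five-membered ring. The ring fusion at the saddle point is cis.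

The forecaster judged that neither partner was strongly activated. It reasoned that an alkene with only a methyl group and an alkyl chain would be a sluggish partner. The forecaster thought that chlorine on C8 would do little to lower the barrier. It reasoned that the chain would keep the two ends close, but that the barrier should still be that of an unactivated thermal cycloaddition. The forecaster expected the change of two pi bonds into two sigma bonds to make the step strongly exothermic.

For the energies, here the level is ωB97M-V/def2-TZVP//B3LYP-D3(BJ)/def2-SVP in the gas phase, energies are told in electronic energy and a barrier is measured from the reactant at its lowest located minimum, save where something else is named. The calculation places the saddle point at a 29.6 kcal/mol barrier in electronic energy above the reactant at its lowest located minimum at ωB97M-V/def2-TZVP//B3LYP-D3(BJ)/def2-SVP in the gas phase. The blind forecast of 25.0 kcal/mol for the barrier in electronic energy above the reactant at its lowest located minimum at ωB97M-V/def2-TZVP//B3LYP-D3(BJ)/def2-SVP in the gas phase was 4.6 kcal/mol too low.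

Zero-point energy is the vibrational energy that a molecule keeps even at absolute zero. With that term, the step has a 30.2 kcal/mol barrier in electronic energy with zero-point energy above the reactant at its lowest located minimum at ωB97M-V/def2-TZVP//B3LYP-D3(BJ)/def2-SVP in the gas phase. Enthalpy comes next, with a 28.9 kcal/mol barrier in enthalpy above the reactant at its lowest located minimum at ωB97M-V/def2-TZVP//B3LYP-D3(BJ)/def2-SVP in the gas phase. The free energy brings a 33.2 kcal/mol barrier in free energy (harmonic, 1 atm) above the reactant at its lowest located minimum at ωB97M-V/def2-TZVP//B3LYP-D3(BJ)/def2-SVP in the gas phase. The low-mode treatment gives a 32.2 kcal/mol barrier in free energy (low modes after Grimme, 1 atm) above the reactant at its lowest located minimum at ωB97M-V/def2-TZVP//B3LYP-D3(BJ)/def2-SVP in the gas phase. For the other standard state, the harmonic free energy gives a 33.2 kcal/mol barrier in free energy (harmonic, 1 M) above the reactant at its lowest located minimum at ωB97M-V/def2-TZVP//B3LYP-D3(BJ)/def2-SVP in the gas phase. The low-mode treatment in that state gives a 32.2 kcal/mol barrier in free energy (low modes after Grimme, 1 M) above the reactant at its lowest located minimum at ωB97M-V/def2-TZVP//B3LYP-D3(BJ)/def2-SVP in the gas phase.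

The geometries stay fixed in the next comparison, where the barrier in electronic energy above the reactant at its lowest located minimum in the gas phase, always with the saddle point and the minima on both sides as optimised at B3LYP-D3(BJ)/def2-SVP, comes to 25.0 kcal/mol at B3LYP-D3(BJ)/def2-SVP, 32.0 kcal/mol at B3LYP/6-31G(d), 24.4 kcal/mol at B3LYP-D3(BJ)/6-31G(d) and 29.6 kcal/mol at ωB97M-V/def2-TZVP. Against the level of the geometries, the first contrast is this step's dispersion-free entry: with B3LYP-D3(BJ)/def2-SVP as the reference, B3LYP/6-31G(d)//B3LYP-D3(BJ)/def2-SVP gives a barrier, counted from the reactant at its lowest located minimum, that is 7.0 kcal/mol higher, in electronic energy in the gas phase. The second contrast concerns the smaller basis alone: with B3LYP-D3(BJ)/def2-SVP as the reference, B3LYP-D3(BJ)/6-31G(d)//B3LYP-D3(BJ)/def2-SVP moves the barrier, counted from the reactant at its lowest located minimum, by no more than 0.6 kcal/mol, in electronic energy in the gas phase: the two values count as about the same.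

The path ends with a reaction energy of -35.2 kcal/mol in electronic energy between the minima at the two ends of the path at B3LYP-D3(BJ)/def2-SVP in the gas phase. The calculation also yields a reaction energy of -39.9 kcal/mol in electronic energy between the minima at the two ends of the path at ωB97M-V/def2-TZVP//B3LYP-D3(BJ)/def2-SVP in the gas phase. The product stands at a reaction energy of -38.5 kcal/mol in electronic energy between the reactant and the product, each at its lowest located minimum at ωB97M-V/def2-TZVP//B3LYP-D3(BJ)/def2-SVP in the gas phase. The blind forecast of -39.0 kcal/mol for the reaction energy in electronic energy between the reactant and the product, each at its lowest located minimum at ωB97M-V/def2-TZVP//B3LYP-D3(BJ)/def2-SVP in the gas phase was 0.5 kcal/mol too low, which counts as a hit.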